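I start with what is drawn. The alkyne is `c1coc(C[C:4]#[CH:1])n1`. Its terminal carbon C1 carries one hydrogen. Its inner carbon C4 carries no hydrogen. C4 holds a methylene group instead, and that methylene leads to an oxazole ring. The ring carbon that bears the methylene sits between the ring nitrogen and the ring oxygen. The oxazole is one atom removed from the triple bond. Its atoms take part in no bond change here.

The partner is diazomethane, `[CH2:6]=[N+:5]=[N-:8]`. I read it from end to end. C6 is a methylene end with two hydrogens. N5 is the central nitrogen and bears the formal plus charge. N8 is the outer nitrogen and bears the formal minus charge. So the two reacting ends are one carbon and one nitrogen, and the alkyne offers two different carbons.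

That gives me a fork. There are exactly two ways to pair the ends.

I take the first pairing: `[CH2:6]=[N+:5]=[N-:8].c1coc(C[C:4]#[CH:1])n1>>c1coc(C[C:4]2=[CH:1][CH2:6][N:5]=[N:8]2)n1`. Here C6-C1 forms and N8-C4 forms. The carbon with the substituent ends up bonded to nitrogen, and the product is `C1=C(Cc2ncco2)N=NC1`. This is the substituted carbon at nitrogen path.

I take the second pairing: `[CH2:6]=[N+:5]=[N-:8].c1coc(C[C:4]#[CH:1])n1>>c1coc(C[C:4]2=[CH:1][N:8]=[N:5][CH2:6]2)n1`. Here C6-C4 forms and N8-C1 forms. The carbon with the substituent ends up bonded to C6, and the product is `C1=C(Cc2ncco2)CN=N1`. This is the substituted carbon at carbon path.

I check what the two drawings share. Two bonds form on each path. Each product is a five-membered ring with a double bond between C1 and C4 and another between N5 and N8. C6-N5 drops to a single bond on both paths. The paths differ only in which alkyne carbon meets which end.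

Which pairing should come with the lower barrier? The forecaster reasoned that C6 would be the nucleophilic end of the dipole and N8 the electrophilic end. The forecaster reasoned that the largest coefficient of the alkyne's lowest unoccupied orbital would sit on C1. The forecaster argued that this orbital match would join C6 to C1 and N8 to C4. The forecaster reasoned that the oxazolylmethyl group on C4 would get in the way of an approaching C6 and leave N8 freer. The forecaster expected that the substituted carbon at nitrogen path would have the lower barrier.

Unless something else is named, barriers are counted from the separated molecules and given in electronic energy, in the gas phase, at ωB97M-V/def2-TZVP//B3LYP-D3(BJ)/def2-SVP. Turning to the two paths: the blind forecast that the substituted carbon at nitrogen path would have the lower barrier does not hold: the barrier in electronic energy above the separated molecules at ωB97M-V/def2-TZVP//B3LYP-D3(BJ)/def2-SVP in the gas phase on the substituted carbon at nitrogen path, 15.8 kcal/mol, and that on the substituted carbon at carbon path, 16.0 kcal/mol, are about the same.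

Now I walk each path to its saddle point. On each one the reacting atoms form a ring of five atoms. I want the two new bonds at that point. The optimised structure has lengths of 2.24 Å for C6-C1 and 2.38 Å for N8-C4 at the transition state of the substituted carbon at nitrogen path. I move to the other pairing. Its saddle point shows lengths of 2.22 Å for C6-C4 and 2.36 Å for N8-C1 at the transition state of the substituted carbon at carbon path.

I set the two barriers side by side. The barrier in electronic energy above the separated molecules at ωB97M-V/def2-TZVP//B3LYP-D3(BJ)/def2-SVP in the gas phase of the substituted carbon at carbon path and that of the substituted carbon at nitrogen path lie 0.2 kcal/mol apart, which counts as about the same. The substituted carbon at nitrogen path and the substituted carbon at carbon path lie too close to name a winner.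

Next I look inside the saddle points, and for that I need charges. The charges are IAO charges and the bond orders are of Wiberg's kind, in the IAO basis, at B3LYP-D3(BJ)/def2-SVP. Where on its path does each saddle point sit? The transition state is early in both paths. I begin the charges with the diazomethane ends. The two paths are about the same in the charge on C6 and the charge on N8, all at the transition state. The alkyne carbons come next. The substituted carbon at nitrogen path has C1 with a charge of -0.24 e at the transition state of the substituted carbon at nitrogen path and C4 with a charge of -0.06 e. The substituted carbon at carbon path has C1 with a charge of -0.26 e at the transition state of the substituted carbon at carbon path and C4 with a charge of -0.06 e.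

I go on to the ring products. The reaction energy in electronic energy between the separate, relaxed molecules of the two sides at ωB97M-V/def2-TZVP//B3LYP-D3(BJ)/def2-SVP in the gas phase on the substituted carbon at nitrogen path, -59.6 kcal/mol, is lower than that on the substituted carbon at carbon path, -57.9 kcal/mol.

One more pair of barriers remains. The barrier in electronic energy above the separated molecules at B3LYP-D3(BJ)/def2-SVP in the gas phase on the substituted carbon at nitrogen path, 12.5 kcal/mol, and that on the substituted carbon at carbon path, 11.9 kcal/mol, are about the same.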